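Start at the reactant end of the path, with the step as a synthetic chemist reads it from the drawing: `CC/[C:5]([CH3:7])=[CH:2]/[C:3](C)=[O:6]>>CC[C:5](=[CH2:7])/[CH:2]=[C:3](/C)[OH:6]`. On the left stands an open-chain ketone with one carbon-carbon double bond. C3 carries the carbonyl oxygen O6 and a methyl group. C3 is joined to C2, a carbon with one hydrogen, and C2 is joined by the double bond to C5. C5 carries an ethyl group and the methyl carbon C7, and H7 is one of the three hydrogens on C7. The atoms between the old partner of H7 and its new one run C7, C5, C2, C3, O6.

On the right the same atoms stand in another arrangement, with nothing gained or lost and no formal charge on either side. O6 now holds the former H7 as a hydroxyl group on C3, and C7 is a methylene end on C5. The ethyl group on C5 and the methyl group on C3 stay where they were.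

The step drawn here, read from left to right, is a [1,5] sigmatropic shift of hydrogen from a methyl group, cis to the carbonyl group, to the oxygen of an enone or enal, giving a dienol.

Reading the two sides against each other gives the list of changes. H7-C7 breaks and H7-O6 forms. In the drawing, C7-C5 rises to a double bond, C2-C3 rises to a double bond, C5-C2 drops to a single bond and C3-O6 drops to a single bond. The right-hand structure has two carbon-carbon double bonds and no carbonyl group.

Now to the calculation. Charges are IAO charges and bond orders are Wiberg bond orders in the IAO basis. The level is B3LYP-D3(BJ)/def2-SVP in the gas phase and the energies are given in electronic energy, unless something else is named; a barrier is counted from the minimum at the reactant end of the path.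

Take H7-O6 and H7-C7 on the climb: 5% into the stretch of the path in which the bonds change, the electronic energy at B3LYP-D3(BJ)/def2-SVP in the gas phase stands at 10.0 kcal/mol above the minimum at the reactant end of the path; H7-O6 is 1.81 Å long (bond order 0.05), H7-C7 is 1.10 Å long (0.87).

Where does the transition state lie? The transition state lies at 44% of the stretch of the path in which the bonds change.

How high is the pass that H7 has to cross? The calculation finds a barrier of 27.5 kcal/mol in electronic energy above the minimum at the reactant end of the path at B3LYP-D3(BJ)/def2-SVP in the gas phase. Alongside it stands a barrier of 30.3 kcal/mol in electronic energy above the minimum at the reactant end of the path at ωB97M-V/def2-TZVP//B3LYP-D3(BJ)/def2-SVP in the gas phase.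

How far have the bond changes come at the transition state? Judged by how far the bond changes have come at the transition state, 54% on average (under 40% early, over 60% late), the transition state is central; the per cent of the stretch says where it lies on the way, which is another measure. The path runs in one stage.

Back to H7-O6 and H7-C7, now on the other side of the transition state: 97% into the stretch of the path in which the bonds change, the electronic energy at B3LYP-D3(BJ)/def2-SVP in the gas phase stands at 15.9 kcal/mol above the minimum at the reactant end of the path; H7-O6 is 0.98 Å long (bond order 0.76), H7-C7 is 1.89 Å long (0.07).

The point at 97% of that stretch is not the path's end: its energy stands 4.3 kcal/mol above the minimum at the product end of the path. For the whole step there is a reaction energy in electronic energy between the minima at the two ends of the path at B3LYP-D3(BJ)/def2-SVP in the gas phase that comes to 11.6 kcal/mol.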